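`C[N+:4](=[CH2:8])[CH-:1]/[CH:5]=[C:9](/c1c(F)c(F)c(F)c(F)c1F)[CH3:10]`

A pentafluorophenyl group and a methyl group sit on C9, and a methyl group and a methylene group sit on N4, in the reaction as drawn: `C[N+:4](=[CH2:8])[CH-:1]/[CH:5]=[C:9](/c1c(F)c(F)c(F)c(F)c1F)[CH3:10]>>C[N:4]([CH3:8])/[CH:1]=[CH:5]\[C:9](c1c(F)c(F)c(F)c(F)c1F)=[CH2:10]`.

The step drawn here, read from left to right, is a [1,6] shift of hydrogen from a methyl group, cis to the dipole on the far carbon of the vinyl group, to the methylene end of a vinyl azomethine ylide, giving an N-methyl-1-aminodiene.

The reactant carries two opposite formal charges: N4 bears the positive charge and is double-bonded to C8, and C1 bears the negative charge and is singly bonded to N4. C1 has one hydrogen and links N4 to C5. C5, also with one hydrogen, is double-bonded to C9. C10 holds three hydrogens, H10 among them, and C8 holds two. The chain from C10 through C9, C5, C1 and N4 to C8 counts six atoms, with the two carbons that share H10 at its ends.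

The bond H10-C10 breaks and the bond H10-C8 forms. In the same step C10-C9 rises to a double bond, C5-C1 rises to a double bond, C9-C5 drops to a single bond and N4-C8 drops to a single bond. In the product, C8 is a methyl carbon with the former H10 on it, N4 is a neutral nitrogen bearing two methyl groups, and C10 is a terminal methylene carbon on C9.

In the steps of this class one molecule passes through the saddle point; either barrier is a height above the reactant at its lowest located minimum; energies, harmonic frequencies and geometries are from B3LYP-D3(BJ)/def2-SVP, gas phase. At absolute zero the vibrations still hold energy, the zero-point energy; its change up to the saddle point corrects the electronic barrier. A barrier of 5.4 kcal/mol with zero-point energy stands beside this step's electronic barrier of 7.5 kcal/mol: the correction is -2.1 kcal/mol. A median correction of -1.6 kcal/mol comes from 127 counted steps of the class; the range -2.1 kcal/mol to -1.2 kcal/mol covers four of five; the step told here lies at the lower end of that range. With 1.6 kcal/mol taken off, the electronic barrier met the barrier with zero-point energy within 0.5 kcal/mol in at least four of five counted steps; the same serves for a further step of the class. Here: 7.5 kcal/mol less 1.6 kcal/mol leaves 5.9 kcal/mol, against 5.4 kcal/mol computed: 0.5 kcal/mol apart, inside the margin.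

How often such an estimate holds was counted on some computed cases of the class; for further cases it may hold less often.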